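`C[c:9]1[n:2][n:11][cH:7][n:5][n:10]1.C/[CH:3]=[CH:4]/C>>C[C@@:9]12[N:2]=[N:11][C@@H:7]([N:5]=[N:10]1)[C@@H:4](C)[C@@H:3]2C`

`C[c:9]1[n:2][n:11][cH:7][n:5][n:10]1.CS(=O)(=O)/[CH:4]=[CH:3]/C>>CS(=O)(=O)[C@H:4]1[C@H:7]2[N:11]=[N:2][C@:9](C)([N:10]=[N:5]2)[C@@H:3]1C`

The pair shown is made of two reactions of a single class: each time, from left to right as drawn, a Diels-Alder reaction of an azine with an alkene or allene.

The single change between the two drawings: C4 carries a methyl group in the methyl member and a methylsulfonyl group in the methylsulfonyl member. Left-hand side of each: two separate molecules. One is the six-membered ring C9, N2, N11, C7, N5, N10, with a methyl group on C9 and a hydrogen on C7; this partner is identical in both members. The other is an alkene with C3 double-bonded to C4. Right-hand side of each: one bicyclic molecule, in which bridgeheads C9 and C7 are joined by three bridges, N2-N11, N10-N5 and C3-C4. For both members, the new bonds on the right are C9-C3 and C7-C4. No connection between two atoms is lost. C3-C4 drops to a single bond. In the ring, C9-N2, C9-N10, N5-C7 and N11-C7 drop to single bonds, while N2-N11 and N10-N5 rise to double bonds. The changed group sits directly on C4, one of the atoms whose bonds change, on both sides: on an alkene carbon at the left, and at the right on a saturated bridge carbon bonded to C7 and C3.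

Which member has the lower, that is the more negative, reaction energy is said only for differences above 1.0 kcal/mol; one definition serves both members: right-hand side less left-hand side, taken between the separate, relaxed molecules of the two sides; the reaction energies compared are electronic ones, for the gas phase; the same structures, those optimised at B3LYP-D3(BJ)/def2-SVP, are used at both levels.

The methyl member has a reaction energy of -11.2 kcal/mol at B3LYP/def2-SVP, the methylsulfonyl member one of -8.8 kcal/mol: the methyl member is lower in reaction energy by 2.4 kcal/mol.

At B3LYP-D3(BJ)/def2-SVP, -21.5 kcal/mol is computed as the reaction energy of the methyl member, -21.4 kcal/mol as that of the methylsulfonyl member: a difference of 0.1 kcal/mol, too close to call.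

The difference, the methylsulfonyl member's reaction energy less the methyl member's, is itself a reaction energy: that of a formal exchange, the methylsulfonyl member's reaction run forwards and the methyl member's run backwards.

On going from B3LYP/def2-SVP to B3LYP-D3(BJ)/def2-SVP the reaction energy of the methyl member shifts by -10.3 kcal/mol, the one of the methylsulfonyl member by -12.6 kcal/mol; the difference reads +2.4 kcal/mol at B3LYP/def2-SVP and +0.1 kcal/mol at B3LYP-D3(BJ)/def2-SVP and so changes by 2.3 kcal/mol.

For this class the count runs over 319 pairs, which draw on 277 reactions: signs aside, the median is 10.3 kcal/mol for a reaction energy's shift and 1.0 kcal/mol for a difference's change, and 2.0 kcal/mol bounds the change in eight pairs out of ten; a lower member can be named at B3LYP/def2-SVP in 261 pairs: at B3LYP-D3(BJ)/def2-SVP the same member is lower in 209, the other in 1, and the call is too close in 51; this pair is one of the pairs counted for the class.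

For one more pair from the class, the difference at B3LYP/def2-SVP is kept as the estimate at B3LYP-D3(BJ)/def2-SVP, with 2.0 kcal/mol either way covering eight cases out of ten; in 209 of the 261 ranked pairs the lower member stays the same; a difference changes by 1.0 kcal/mol in the median, a reaction energy on its own shifts by 10.3 kcal/mol: at least twice as much; the accuracy of either level is not what these counts test.

Carried over unchanged, this pair's difference would be off by 2.3 kcal/mol, outside the 2.0 kcal/mol allowed; at B3LYP/def2-SVP the lower reaction energy belongs to the methyl member; at B3LYP-D3(BJ)/def2-SVP the call is too close.

How often such an estimate holds was counted on some computed cases of the class; for further cases it may hold less often.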